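Student: When these two molecules join into a ring, where along the way is the top of the climb, and do the two new bonds close at once or in some order?

Let us begin at the reactant end, with both molecules still as drawn. One partner is `CC(=O)[C:8]#[N+:7][O-:1]`. It carries an acetyl group on C8, C8 is triply bonded to N7, N7 bears a formal positive charge, and O1 at the end of the chain bears a formal negative charge. The other partner is `CS[C:9](C)=[CH2:6]`. Here C6 is a terminal methylene carbon, doubly bonded to C9, and C9 carries a methyl group and a methylthio group.

Now look at the product, `CS[C@@:9]1(C)[O:1][N:7]=[C:8](C(C)=O)[CH2:6]1`. It holds a ring of five atoms: O1, N7, C8, C6 and C9. Two bonds form to close it. C8-C6 is a new bond between the carbon next to the acetyl group and the methylene carbon. O1-C9 is a new bond between the oxygen and the carbon that carries sulfur and methyl. Within the chain, C8-N7 drops to a double bond, and in the alkene C6-C9 drops to a single bond. In the product the formal charges on N7 and O1 are gone.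

That leaves your questions. How high is the climb? Where on the path does its top lie? Which of the two new bonds has come further at any given place?

Two conventions are needed for what follows. For energies: unless something else is named, an energy here is an electronic energy at B3LYP-D3(BJ)/def2-SVP in the gas phase, and a barrier is counted from the complex of the two partners. For the bonds: bond orders are Wiberg bond orders in the IAO basis.

Take the height to start with. The computed path has a barrier of 10.5 kcal/mol in electronic energy above the complex of the two partners at B3LYP-D3(BJ)/def2-SVP in the gas phase. On the same geometries, a second treatment of the energy yields a barrier of 13.9 kcal/mol in electronic energy above the complex of the two partners at ωB97M-V/def2-TZVP//B3LYP-D3(BJ)/def2-SVP in the gas phase.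

As for the place of that top, the transition state comes at 19% of the stretch of the path in which the bonds change.

Next, walk past the top and stop near the middle of the stretch. The thing to look at there is the pair of distances that close the ring, the carbon-carbon contact on one side and the oxygen-carbon contact on the other. In the calculation, 49% into the stretch of the path in which the bonds change, the electronic energy at B3LYP-D3(BJ)/def2-SVP in the gas phase stands at 3.8 kcal/mol below the complex of the two partners; C8-C6 is 1.64 Å long (bond order 0.83), O1-C9 is 2.59 Å long (0.30).

Set the two lengths and the two bond orders of that place side by side for yourself, and ask what the oxygen end of the chain still has to do. Your question about the sequence has its own answer: along the path O1-C9 lags behind C8-C6.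

What remains is the end of the stretch, where the ring of the product stands. Look again at the same two contacts, and at the energy relative to where the partners began. At that end, 100% into the stretch of the path in which the bonds change, the electronic energy at B3LYP-D3(BJ)/def2-SVP in the gas phase stands at 36.4 kcal/mol below the complex of the two partners; C8-C6 is 1.50 Å long (bond order 0.99), O1-C9 is 1.59 Å long (0.81).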